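In `C1CC1[C:2](/[CH:5]=[CH:8]\[CH:6]=[CH2:11])=[CH:7]/[CH:10]=[CH2:9]>>C1CC1[C:2]1=[CH:5]/[CH:8]=[CH:6]\[CH2:11][CH2:9]/[CH:10]=[CH:7]\1` one bond has to be made, C11-C9, which joins the two terminal methylene carbons, and no sigma bond has to be broken. Along the chain, as drawn, C10-C9, C2-C7, C8-C5 and C11-C6 each drops to a single bond, while C7-C10, C5-C2 and C6-C8 each rises to a double bond. The product is a ring of eight carbons, and the cyclopropyl group stands on C2 at both ends of the step. As drawn, from left to right, this step is an 8 pi electrocyclic ring closure of an octatetraene. The barrier is counted from the lowest conformer of the tetraene; the reactant end of the computed path is a coiled form of the chain that lies above that conformer, so a height counted from that end is smaller and is not the barrier of the reaction.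

The saddle point and the minima on both sides were optimised at B3LYP-D3(BJ)/def2-SVP, and every other level in this discussion is a single point on those geometries. Which of the levels is right is a matter these calculations leave open. How high is the barrier at the level of the optimisation? What do the two single-point levels give for this saddle point? By how much does each of them differ from the level of the optimisation?

Unless something else is named, an energy here is an electronic energy at B3LYP-D3(BJ)/def2-SVP in the gas phase and a barrier is counted from the reactant at its lowest located minimum. The optimised structures yield a barrier of 12.5 kcal/mol above the reactant at its lowest located minimum, in electronic energy at B3LYP-D3(BJ)/def2-SVP in the gas phase. Of the two single-point levels, the one that keeps the basis set of the optimisation comes first, with a barrier of 15.7 kcal/mol above the reactant at its lowest located minimum, in electronic energy at ωB97X-D/def2-SVP//B3LYP-D3(BJ)/def2-SVP in the gas phase. The other single-point level gives a barrier of 18.1 kcal/mol above the reactant at its lowest located minimum, in electronic energy at ωB97M-V/def2-TZVP//B3LYP-D3(BJ)/def2-SVP in the gas phase.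

What of the step as a whole, from the open chain to the ring? The optimised minima give a reaction energy that comes to -14.1 kcal/mol between the reactant and the product, each at its lowest located minimum, in electronic energy at B3LYP-D3(BJ)/def2-SVP in the gas phase. The single points, in the same order, give a reaction energy that comes to -18.9 kcal/mol between the reactant and the product, each at its lowest located minimum, in electronic energy at ωB97X-D/def2-SVP//B3LYP-D3(BJ)/def2-SVP in the gas phase. The second of them comes out with a reaction energy that comes to -15.1 kcal/mol between the reactant and the product, each at its lowest located minimum, in electronic energy at ωB97M-V/def2-TZVP//B3LYP-D3(BJ)/def2-SVP in the gas phase.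

There remains the barrier, level by level, with each single point held against the level of the optimisation. For the level that keeps the basis set, set against B3LYP-D3(BJ)/def2-SVP, ωB97X-D/def2-SVP//B3LYP-D3(BJ)/def2-SVP raises the barrier, counted from the reactant at its lowest located minimum, by 3.2 kcal/mol; both barriers are in electronic energy in the gas phase. For the remaining level, set against B3LYP-D3(BJ)/def2-SVP, ωB97M-V/def2-TZVP//B3LYP-D3(BJ)/def2-SVP raises the barrier, counted from the reactant at its lowest located minimum, by 5.6 kcal/mol; both barriers are in electronic energy in the gas phase.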